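Here are the two sides as drawn: `c1cc(C#Cc2sc(/[CH:2]=[N:9]/c3ccc(F)cc3)cc2)ccc1.C1[C:10]([N:4]2CCC[C@H]2[C:8]([OH:6])=O)=[CH:1]CCC1>>O=[C:8]([C@@H]1CCC/[N+:4]1=[C:10]1\CCCC[C@@H:1]1[C@H:2](c1ccc(C#Cc2ccccc2)s1)[NH:9]c1ccc(F)cc1)[O-:6]`. What sits on the reacting atoms? C2 is the imine carbon and bears a thiophene ring with a phenylethynyl group; N9 bears a fluorophenyl ring. C1 is an alkene carbon of the cyclohexene ring, double-bonded to C10, and C10 carries N4, the nitrogen of the proline ring. The carboxylic acid group on that ring holds H6 on O6. Comparing the two sides, C2-C1 forms, N9-H6 forms and H6-O6 breaks. C10-C1 turns into a single bond, N4-C10 becomes double and N9-C2 drops to a single bond. In the product N4 carries a formal positive charge and O6 a formal negative one.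

What happens here is an addition of a proline enamine to an imine.

How high is the saddle point between the two sides? Which kind of energy has to be named, and which zero, for that question to have a definite answer? A convention comes first: counting starts at the isolated molecules, with gas-phase electronic energy, except where stated. The coordinates and energies were taken from OrbMol v2, which is a neural network potential. This step carries a 3.4 kcal/mol barrier above the separated molecules, in electronic energy. The path began from one starting conformer.

What becomes of that number in another kind of energy? The treatment of low modes after Grimme gives each vibration an entropy between that of a harmonic oscillator and that of a free rotor, nearer the rotor the softer the vibration, while zero-point energy and enthalpy stay harmonic. The step now carries a 20.6 kcal/mol barrier above the separated molecules, in free energy (Grimme's treatment of low modes, at 298 K and 1 atm). Free energy in place of electronic energy lifts the barrier counted from the separated molecules by 17.2 kcal/mol.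

From where is the barrier counted? The zero needs the same scrutiny as the kind of energy. The second zero gives a 16.2 kcal/mol barrier above the two partners' complex, in electronic energy. From the two partners' complex the electronic barrier is 12.8 kcal/mol higher than from the separate molecules. The free-energy counterpart is an 18.3 kcal/mol barrier above the partners' complex, in free energy.

Where does the step lead? It has a reaction energy of 3.2 kcal/mol between the path's two minima (the zero here is the complex, not the separated molecules), in electronic energy. The potential approximates ωB97M-V with def2-TZVPD. A correction fitted to DFT on similar steps lowered the energy of the saddle point by three tenths of a kcal/mol. Zero-point energy is missing from the electronic energies, while a hydrogen moves in this step.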